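Student: Take this step: `CC(=O)/[CH:1]=[N+:5](\C)[CH2-:6].N#C/[CH:9]=[CH:3]\C#N>>CC(=O)[C@@H:1]1[N:5](C)[CH2:6][C@H:3](C#N)[C@@H:9]1C#N`. The step drawn here, read from left to right, is a 1,3-dipolar cycloaddition of an azomethine ylide to an alkene. Which bonds change here, and how far does its barrier depend on the kind of calculation?

Tutor: Two bonds have to be made, C1-C9 and C6-C3, and none has to be broken outright; C9-C3 and C1-N5 each drop to a single bond. Start with the azomethine ylide on the left. Its three reacting atoms run in a chain: C1, N5, C6. C1 bears one hydrogen and an acetyl group, and a double bond joins it to N5 as drawn. N5 bears a methyl group and the formal positive charge. C6 is a methylene end and bears the formal negative charge. The carbonyl group of the acetyl substituent is attached directly to C1, and it stays intact in the product.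

The second molecule is the alkene. C9 and C3 are its two carbons, each with one hydrogen and one cyano group, and the two cyano groups are drawn cis across the double bond. Both cyano groups stay intact as well. The ends pair crosswise: C1, the end with the acetyl group, bonds to C9, and C6, the methylene end, bonds to C3.

The two new bonds close a ring of five atoms, C1, N5, C6, C3 and C9. N5 is now a neutral ring nitrogen that keeps its methyl group, and the product has stereocentres at C1, C3 and C9. The saddle point of this step has the shape that the calculation labels endo, with the acetyl carbonyl group s-cis to the reacting C1-N5 double bond.

Geometries from B3LYP-D3(BJ)/def2-SVP; on them electronic energies in the gas phase, barriers from the complex of the two partners. From the separated molecules this step's barrier at B3LYP-D3(BJ)/def2-SVP reads -9.7 kcal/mol: the minus sign means that the saddle point lies below them; they first bind to a complex 11.4 kcal/mol below them, and from that complex the barriers here are counted. Keep basis-set superposition in mind: with a double-zeta basis, partners that sit close use each other's basis functions, so the complex and the saddle point both come out a few kcal/mol too low relative to the separated molecules. The barrier of this step: 1.7 kcal/mol at B3LYP-D3(BJ)/def2-SVP; 1.5 kcal/mol at ωB97M-V/def2-TZVP; the move, -0.2 kcal/mol. Among the 308 steps of its class computed alike the median move is +1.5 kcal/mol; between +0.4 kcal/mol and +2.5 kcal/mol lie eight of ten: this step lies under the lower end of that span. In eight of ten or more of these steps the class's median, added to the barrier at B3LYP-D3(BJ)/def2-SVP, gave the barrier at ωB97M-V/def2-TZVP to within 1.1 kcal/mol: on a next step of the class computed alike allow for that much. On this step itself 1.7 kcal/mol with the median added gives 3.2 kcal/mol, 1.7 kcal/mol from the 1.5 kcal/mol at ωB97M-V/def2-TZVP: outside that allowance; with nothing added the two barriers lie 0.2 kcal/mol apart; this step is itself among the 308 steps counted.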